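The ring drawn in `CCC(=O)[C:4]1=[CH:6]CCC[C@H:5]1[N:8]=[N+:2]=[N-:9]>>CCC(=O)[C:4]1=[CH:5]CCC[C@@H:6]1[N:9]=[N+:2]=[N-:8]` holds six carbon atoms. C4 carries an ethyl ketone group and stands between the two reacting carbons. One of them, C5, bears a hydrogen and the azide chain, attached through N8. The other, C6, bears a hydrogen and is drawn doubly bonded to C4. In the chain, N2 is the central atom and N9 the terminal one.

As drawn, from left to right, this step is a [3,3]-sigmatropic shift of an allylic azide (Winstein rearrangement). The two sides of this step are mirror images of one molecule, which a drawing without stereo marks does not show: the step is degenerate.

Which bonds have to change? As drawn, N9-C6 forms and N8-C5 breaks, while C5-C4 rises to a double bond and C4-C6 drops to a single bond.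

Does N9 reach C6 while N8 still holds C5, or does an intermediate lie between them? Along the path the bonds change in one stage. The saddle point, which has a single imaginary frequency of 304i cm-1, shows 2.16 Å for N9-C6 and 2.16 Å for N8-C5 at the transition state.

How far has each of these two bonds come? Charges are IAO charges and bond orders are Wiberg bond orders in the IAO basis, at B3LYP-D3(BJ)/def2-SVP. The computed structure holds N9-C6 with a bond order of 0.32 at the transition state and N8-C5 with a bond order of 0.32. Measured against their own starting points, these values tell different stories: N9-C6 has covered 34% of the way to its product bond order, while N8-C5 has covered 66% of the way to its product bond order. Along the path N9-C6 lags behind N8-C5.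

Where, then, does the saddle point lie between the two ends of the path? On average the two forming and breaking bonds stand at 50% of their change in bond order at the transition state, and the transition state is central.

What happens to the charge on the nitrogen atoms at the two ends of the chain? N9, the atom heading for C6, starts with a charge of -0.19 e on N9 at the reactant end of the path and reaches a charge of -0.31 e on N9 at the transition state. N8, the atom leaving C5, starts with a charge of -0.31 e on N8 at the reactant end of the path and reaches a charge of -0.33 e on N8 at the transition state.

How high is the climb to this saddle point? The level is ωB97M-V/def2-TZVP//B3LYP-D3(BJ)/def2-SVP in the gas phase and the energies are given in electronic energy with zero-point energy, unless something else is named; a barrier is counted from the reactant at its lowest located minimum. The calculation gives a barrier in electronic energy with zero-point energy above the reactant at its lowest located minimum at ωB97M-V/def2-TZVP//B3LYP-D3(BJ)/def2-SVP in the gas phase that comes to 25.7 kcal/mol.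

Where does the step end? The path closes with a reaction energy of -0.1 kcal/mol in electronic energy with zero-point energy between the separate, relaxed molecules of the two sides at ωB97M-V/def2-TZVP//B3LYP-D3(BJ)/def2-SVP in the gas phase.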